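The question is how high the barrier of this step is, and how far that number differs from level to level on one set of geometries.

In `COC(=O)[C:7](S(C)(=O)=O)=[N+:4]=[N-:1].N#CC[C:9]#[CH:8]>>COC(=O)[C@@:7]1(S(C)(=O)=O)[N:4]=[N:1][CH:8]=[C:9]1CC#N`, C7 carries a methyl ester group and a methylsulfonyl group, and it is bonded to N4, with N1 at the end of that nitrogen chain. On the other partner, C8 is the alkyne end that bears a hydrogen, and C9 bears a methylene group that carries the cyano group. The step drawn here, read from left to right, is a 1,3-dipolar cycloaddition of a diazo compound to an alkyne. As drawn, C7-C9 and N1-C8 are new bonds, so two bonds form. C7-N4 drops to a single bond, and C9-C8 goes from a triple to a double bond. The product holds a ring of five atoms: C7, N4, N1, C8 and C9.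

The saddle point and the minima on both sides were optimised at B3LYP-D3(BJ)/def2-SVP, and every other level here is a single point on those geometries. How high is the barrier at the geometry's own level? What does each other level do to it? And what becomes of the reaction energy? Unless something else is named, an energy here is an electronic energy at B3LYP-D3(BJ)/def2-SVP in the gas phase, and a barrier is counted from the separated molecules.

The shifts come first, one basis set after another and then one functional after another. To begin, set against B3LYP-D3(BJ)/def2-SVP, ωB97X-D/def2-SVP//B3LYP-D3(BJ)/def2-SVP raises the barrier, counted from the separated molecules, by 5.6 kcal/mol, both in electronic energy in the gas phase. Next, with the basis set changed, set against B3LYP-D3(BJ)/def2-SVP, ωB97X-D/6-311+G(d,p)//B3LYP-D3(BJ)/def2-SVP raises the barrier, counted from the separated molecules, by 8.1 kcal/mol, both in electronic energy in the gas phase. Third comes a different functional: set against B3LYP-D3(BJ)/def2-SVP, ωB97M-V/def2-TZVP//B3LYP-D3(BJ)/def2-SVP raises the barrier, counted from the separated molecules, by 8.2 kcal/mol, both in electronic energy in the gas phase. Fourth, set against B3LYP-D3(BJ)/def2-SVP, M06-2X/def2-TZVP//B3LYP-D3(BJ)/def2-SVP raises the barrier, counted from the separated molecules, by 10.4 kcal/mol, both in electronic energy in the gas phase.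

Now the barriers themselves, in the same order. The calculation starts from a 9.6 kcal/mol barrier in electronic energy above the separated molecules at B3LYP-D3(BJ)/def2-SVP in the gas phase. The first single point gives a 15.2 kcal/mol barrier in electronic energy above the separated molecules at ωB97X-D/def2-SVP//B3LYP-D3(BJ)/def2-SVP in the gas phase. Next comes a 17.7 kcal/mol barrier in electronic energy above the separated molecules at ωB97X-D/6-311+G(d,p)//B3LYP-D3(BJ)/def2-SVP in the gas phase. The third single point has a 17.8 kcal/mol barrier in electronic energy above the separated molecules at ωB97M-V/def2-TZVP//B3LYP-D3(BJ)/def2-SVP in the gas phase. The fourth has a 20.0 kcal/mol barrier in electronic energy above the separated molecules at M06-2X/def2-TZVP//B3LYP-D3(BJ)/def2-SVP in the gas phase.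

The two ends of the step remain, the separated reactants and the product, taken in the same order. The starting value is a reaction energy in electronic energy between the separate, relaxed molecules of the two sides at B3LYP-D3(BJ)/def2-SVP in the gas phase that comes to -54.9 kcal/mol. The first single point has a reaction energy in electronic energy between the separate, relaxed molecules of the two sides at ωB97X-D/def2-SVP//B3LYP-D3(BJ)/def2-SVP in the gas phase that comes to -58.1 kcal/mol. Next stands a reaction energy in electronic energy between the separate, relaxed molecules of the two sides at ωB97X-D/6-311+G(d,p)//B3LYP-D3(BJ)/def2-SVP in the gas phase that comes to -52.4 kcal/mol. The third single point gives a reaction energy in electronic energy between the separate, relaxed molecules of the two sides at ωB97M-V/def2-TZVP//B3LYP-D3(BJ)/def2-SVP in the gas phase that comes to -50.6 kcal/mol. The fourth gives a reaction energy in electronic energy between the separate, relaxed molecules of the two sides at M06-2X/def2-TZVP//B3LYP-D3(BJ)/def2-SVP in the gas phase that comes to -45.4 kcal/mol.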